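Start with what sits on the reacting atoms in the reaction as drawn: `Cl[C:8]([CH:5]=[C:2]=[O:3])=[O:10].C[C:6](CC(F)(F)F)=[O:4]>>C[C@@:6]1(CC(F)(F)F)[O:10][C:8](Cl)=[CH:5][C:2](=[O:3])[O:4]1`. As drawn, from left to right, this step is a [4+2] cycloaddition of an alpha-oxoketene with a carbonyl compound to a 1,3-dioxin-4-one.

On the left stands `[O:3]=[C:2]=[CH:5][C:8](=[O:10])Cl`, a chain of three carbons with an oxygen at each end. C2 is the ketene carbon, double-bonded to both C5 and O3. C5 carries one hydrogen and is joined to C8. C8 is the carbon of an acid chloride: it bears the chlorine and the carbonyl oxygen O10. The reactive end of this molecule therefore has two carbonyl-type oxygens to offer, O3 on C2 and O10 on C8, with C5 between the two carbons.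

The partner `C[C:6](=[O:4])CC(F)(F)F` is a ketone. Its carbonyl carbon C6 holds O4, a methyl group and a methylene group, and that methylene group carries the trifluoromethyl group. The three fluorines thus stand on the carbon next but one to C6. The methyl and methylene groups stay on C6 throughout, the chlorine stays on C8, and the hydrogen stays on C5.

Now the bonds. Two bonds form: O10-C6 joins the acid chloride oxygen to the ketone carbon, and C2-O4 joins the ketone oxygen to the ketene carbon. No bond breaks outright; the remaining changes in the drawing are changes of order. C6-O4 drops to a single bond, O10-C8 drops to a single bond, and C5-C2 drops to a single bond. C8-C5 rises to a double bond. O3 remains on C2 as a carbonyl oxygen, drawn double on both sides of the arrow.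

Walking round the ring of the product gives C6, O10, C8, C5, C2, O4 and back to C6: six atoms. In that product C6 has four different neighbours, namely the methyl group, the methylene group, O4 and O10, and it is drawn as one stereo form. C8 now bears the chlorine, the ring oxygen O10 and the double bond to C5, while C2 is bonded to O3, O4 and C5.

Where along the path between these two structures does the saddle point of this step lie?

How far a bond has come means the share that it has made of its change in Wiberg bond order between the path's two ends; energies are electronic, at B3LYP-D3(BJ)/def2-SVP, in the gas phase, counted from the complex of the two partners. The step has a barrier of 7.9 kcal/mol and a reaction energy of -9.6 kcal/mol. The saddle point in numbers: O10-C6 2.19 Å (bond order 0.16) and C2-O4 1.75 Å (bond order 0.46). 33%: so far, on the mean, the two forming bonds have come at the saddle point; over 136 steps of the class, computed alike, the median is 24%, and the middle eight tenths run from 19% to 32%: this step lies at the upper edge of that span, within a point of its end. Halved at the median of their reaction energies, -22.6 kcal/mol, these steps show a median of 22% at the saddle points of the more downhill half and of 27% in the other half: in this class the bonds have come less far at the saddle points of the more downhill steps; this step is of the less downhill half. Its class beside two others computed alike, in the order of their median reaction energies; each gives that median and the median of how far the bonds have come at the saddle points: a [2+2] cycloaddition of a ketene with an alkyne to a cyclobutenone, 39 steps: -40.0 kcal/mol, 42%; this step's class, 136 steps: -22.6 kcal/mol, 24%; a 1,3-borotropic shift of an allylboron compound, 135 steps: +4.5 kcal/mol, 54%. A next step of this step's class has 8 points to allow for around the class's median: eight of ten or more of its steps keep within that; less far the more downhill that next step is.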